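Notes to self on the formaldehyde and ketenimine step. What the forecaster could see: the two drawn reactants `C=[C:3]=[N:5][CH3:1]` and `[CH2:7]=[O:4]`, the product `C=NC(=C)CO`, the list of bonds that change, the method and the medium. What it could not see: any energy, any length, any bond order of the calculation.

Bookkeeping from the drawings. Partner A is `C=[C:3]=[N:5][CH3:1]`, which bears C1, C3, N5 and H1, and partner B is `[CH2:7]=[O:4]`, which bears O4 and C7. C7-C3 forms and O4-H1 forms, while C1-H1 breaks. The reacting atoms C3, N5, C1, H1, O4 and C7 close a ring of six atoms at the transition state. The terminal methylene group on C3 stays as it is drawn, and the product carries a hydroxymethyl group on C3.

Now the forecast, retold briefly. The forecaster reasoned that formaldehyde, being small and having an oxygen ready to accept a hydrogen, should make the step easier. It reasoned that the lone pair on nitrogen should loosen the bond to the hydrogen on the neighbouring methyl group. Against this, the forecaster argued that the central carbon of the cumulene should be only weakly nucleophilic. It expected an organised cyclic arrangement, with no catalyst to help, to cost energy. From these points the forecaster concluded where the barrier should lie. For the geometry the forecaster pictured the carbon-carbon contact as still long, and it expected the oxygen-hydrogen distance to be already contracted. The forecaster judged that forming and breaking should be about evenly shared, and it expected a central transition state for this reason.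

On to the calculation, geometry to begin with. The optimised saddle point has C7-C3 at 2.02 Å at the transition state, to be set against C7-C3 at 1.51 Å at the product end of the path. The blind forecast of 2.10 Å for C7-C3 at the transition state came out 0.08 Å too long, which counts as a hit. The hydrogen in flight sits with O4-H1 at 1.29 Å and C1-H1 at 1.30 Å. On the oxygen side of that hydrogen, the forecast of 1.35 Å for O4-H1 came out 0.06 Å too long, which counts as a hit. The saddle point carries a single imaginary frequency of 1271i cm-1. Looking into that mode, of the stretching of the three forming and breaking bonds in the imaginary mode, O4-H1 makes up 54%, and of the stretching of the three forming and breaking bonds in the imaginary mode, C1-H1 makes up 43%.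

How far have the bonds come? A definition is needed here: by bond order is meant the Wiberg bond order in the IAO basis, by charge the IAO charge, at B3LYP-D3(BJ)/def2-SVP. The computed values are a C7-C3 bond order of 0.42 at the transition state, an O4-H1 bond order of 0.38 and a C1-H1 bond order of 0.49. The bonds that only change order show a C3-N5 bond order of 1.60, a C1-N5 bond order of 1.31 and a C7-O4 bond order of 1.44. Counted as progress, the three forming and breaking bonds have made 45% of their change in bond order on average. At the transition state, C7-C3, O4-H1 and C1-H1 are about equally far along. As for where the saddle point lies on the path, the blind forecast that the transition state would be central holds: the saddle point is central.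

Orbitals next, for which direction the electrons flow: the gap from the HOMO of partner A to the LUMO of partner B at B3LYP-D3(BJ)/def2-SVP, 4.9 eV, is smaller than the gap from the HOMO of partner B to the LUMO of partner A at B3LYP-D3(BJ)/def2-SVP, 7.4 eV.

Now the energies. The convention for these notes: what follows is electronic energy at ωB97M-V/def2-TZVP on geometries from B3LYP-D3(BJ)/def2-SVP in the gas phase wherever nothing else is named, with each barrier counted from the complex of the two partners. What does it cost to bend each partner into its shape at the saddle point? The 35.3 kcal/mol of electronic energy to distort partner A, the 10.4 kcal/mol of electronic energy to distort partner B and the electronic interaction energy of -19.2 kcal/mol between them add up to the barrier of 26.5 kcal/mol in electronic energy above the separated molecules at B3LYP-D3(BJ)/def2-SVP in the gas phase. The whole step comes with a reaction energy of -19.7 kcal/mol in electronic energy between the minima at the two ends of the path at ωB97M-V/def2-TZVP//B3LYP-D3(BJ)/def2-SVP in the gas phase. For the climb itself, the calculation finds a barrier in electronic energy above the complex of the two partners at M06-2X/def2-TZVP//B3LYP-D3(BJ)/def2-SVP in the gas phase that comes to 36.1 kcal/mol. The reference value for these notes is a barrier in electronic energy above the complex of the two partners at ωB97M-V/def2-TZVP//B3LYP-D3(BJ)/def2-SVP in the gas phase that comes to 37.3 kcal/mol. The blind forecast of 32.0 kcal/mol for the barrier in electronic energy above the complex of the two partners at ωB97M-V/def2-TZVP//B3LYP-D3(BJ)/def2-SVP in the gas phase came out 5.3 kcal/mol too low.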